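The reactant `O=[c:8]1[o:1][c:3](-c2ccc(Oc3ccccc3)o2)[n:2][s:6]1` has one carbon substituent on its five-membered ring, and it stands on C3: a furan ring, joined to C3 through a carbon next to the furan oxygen. The other carbon next to that furan oxygen carries a phenoxy group, whose oxygen links the furan to a phenyl ring. The five ring atoms run C8, O1, C3, N2, S6 and back to C8. C8 carries a carbonyl oxygen outside the ring and is bonded to O1 and to S6, so its three neighbours are all heteroatoms. C3 is bonded to O1, to N2 and to the furan carbon. N2 and S6 carry no substituent: the neighbours of N2 are C3 and S6, and those of S6 are N2 and C8. The reaction as drawn is `O=[c:8]1[o:1][c:3](-c2ccc(Oc3ccccc3)o2)[n:2][s:6]1>>O=[C:8]=[O:1].c1ccc(Oc2ccc([C:3]#[N+:2][S-:6])o2)cc1`. As drawn, from left to right, this step is a loss of carbon dioxide from a 1,3,4-oxathiazol-2-one to a nitrile sulfide. Two bonds of the ring break in this step: C3-O1 breaks, and S6-C8 breaks. These are the two ring bonds on either side of the link between C8 and O1, so C8 and O1 leave as one fragment, with the carbonyl oxygen still on C8. In that fragment C8-O1 rises to a double bond, which gives carbon dioxide, with two double bonds on C8. The other three ring atoms stay joined as an open chain, with C3 at one end, N2 in the middle and S6 at the other end. In this chain C3-N2 rises from the double bond of the ring to a triple bond. The nitrogen-sulfur bond is present on both sides of the reaction and is drawn single on both. The reactant is drawn without formal charges, whereas the chain is drawn with a positive charge on N2 and a negative charge on S6. S6 now has N2 as its one neighbour. The furan stays bonded to C3 and the phenoxy group stays on the furan, so the whole substituent passes unchanged into the organic product, at the carbon end of the chain.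
At B3LYP-D3(BJ)/def2-SVP in the gas phase: electronic energies, counted from the minimum at the reactant end of the path; a bond's progress is the share made of its change in Wiberg bond order between the path's two ends. 32.2 kcal/mol is the barrier, +7.2 kcal/mol the reaction energy. At the saddle point C3-O1 measures 2.04 Å (bond order 0.27) and S6-C8 measures 2.10 Å (bond order 0.61). The 44 steps of its class, computed alike, have a median of 62% for how far the two breaking bonds have come at the saddle point, and eight of ten lie between 61% and 63%; here it is 58% on the mean: this step lies under the lower end of that span. Of these steps the half with a reaction energy of +8.6 kcal/mol or under has its saddle points at a median of 62%, the other half at 62%: within a point of each other: in this class the two halves do not part; this step is of the less uphill half. Its class beside two others computed alike, in the order of their median reaction energies; each gives that median and the median of how far the bonds have come at the saddle points: a Diels-Alder reaction, 3,848 steps: -34.9 kcal/mol, 35%; a transfer of two hydrogens from formic acid to an imine, drawn as one step, 37 steps: -17.3 kcal/mol, 50%; this step's class, 44 steps: +8.6 kcal/mol, 62%. In 100 of every 100 steps of this step's class the bond that stands in C3-O1's place is further along at the saddle point than the one in S6-C8's, in 0 the other way round; in 0 the two are level or no call can be made; in this step C3-O1 is the further along. A next step of this step's class has one point to allow for around the class's median: eight of ten or more of its steps keep within that. On the same geometries the more reliable ωB97M-V/def2-TZVP gives this step a barrier of 39.6 kcal/mol and a reaction energy of +17.8 kcal/mol. At ωB97M-V/def2-TZVP the median reaction energy for this step's class would be about +18 kcal/mol in place of +8.6 kcal/mol.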